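What happens to the ring in `[H]/N=[C:9]1\O[CH:1]=[C:4](C)\[C:2]1=N\[H]>>[H]/N=[C:9]1\O[CH:1]1[C:4](C)=[C:2]=N`, and how high is the barrier of this step?

Start with what sits on the reacting atoms in the reactant. C9 carries an imino group, a nitrogen double-bonded to it with one hydrogen on that nitrogen, and it is singly bonded to the ring oxygen. Its neighbour C2 carries a second imino group of the same kind. C4, bonded to C2, carries a methyl group. C1 carries one hydrogen and the ring oxygen, and C1 and C4 share the one carbon-carbon double bond of the ring. The reactant is thus a five-membered ring of four carbons and one oxygen, with the two imino carbons bonded to each other, and no atom bears a formal charge. This step exchanges one carbon partner of C9 for another.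

The steps of its class are taken from two public data sets and computed anew: those in which the same pattern of bonds between the same elements forms, breaks and changes in order.

C9-C2 breaks, and that opens the five-membered ring. C9-C1 forms as the new bond of C9, which stays attached to the oxygen and to its imino nitrogen. C4-C1 drops to a single bond, and C2-C4 rises to a double bond. C9, C1, C4 and C2 are the reacting atoms, and at the saddle point they form a ring of four atoms. The product has a new three-membered ring made of C9, C1 and the oxygen. In it C1 bears its hydrogen and C4 as a substituent, C4 bears the methyl group, and C2 now has only two neighbours, with double bonds to C4 and to its nitrogen.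

On geometries from B3LYP-D3(BJ)/def2-SVP throughout: electronic energies in the gas phase, with barriers from the minimum at the reactant end of the path.

92.0 kcal/mol at M06-2X/def2-TZVP, 93.0 kcal/mol at ωB97M-V/def2-TZVP: this step's barrier moves by +1.0 kcal/mol between the two. The class's own record, 808 steps computed alike: a median move of +0.4 kcal/mol, eight of ten from -1.1 kcal/mol to +2.2 kcal/mol: this step lies inside that span. A small median move, +0.4 kcal/mol: what counts on a next step of this class computed alike is the allowance, 1.8 kcal/mol around the barrier at M06-2X/def2-TZVP with the median added: it held in eight of ten or more of these steps. For this step the sum is 92.4 kcal/mol and the barrier at ωB97M-V/def2-TZVP 93.0 kcal/mol: 0.6 kcal/mol apart, within the allowance; with nothing added the two barriers lie 1.0 kcal/mol apart; this step is one of the 808 steps counted.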